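Start with the groups on the reacting atoms in `C/[N+:7]([CH2-:5])=[CH:2]\[C:9](C)=O.CC[C:6]#[CH:3]>>CC[C:6]1=[CH:3][CH2:5][N:7](C)[C@H:2]1[C:9](C)=O`: C2 carries one hydrogen and the acetyl group through C9, and N7, next to it, carries a methyl group. The step drawn here, read from left to right, is a 1,3-dipolar cycloaddition of an azomethine ylide to an alkyne. The ylide `[CH2-:5]/[N+:7](C)=[CH:2]/[C:9](C)=O` has its formal positive charge on N7, which is double-bonded to C2, and its formal negative charge on the methylene end C5. The alkyne `[CH:3]#[C:6]CC` is a terminal one: C3 bears a hydrogen and C6 bears the ethyl group. Two bonds form: C2-C6 joins the acetyl-bearing carbon to the ethyl-bearing alkyne carbon, and C5-C3 joins the methylene end to the alkyne carbon that bears hydrogen. New in the product `CC[C:6]1=[CH:3][CH2:5][N:7](C)[C@H:2]1[C:9](C)=O` is a five-membered ring of N7, C2, C6, C3 and C5. C6-C3 is now the double bond of that ring, N7 is a neutral amine nitrogen with three single bonds, and C2 is a stereocentre bearing hydrogen, the acetyl group, N7 and C6. On geometries from B3LYP-D3(BJ)/def2-SVP throughout: electronic energies in the gas phase, with barriers from the separated molecules. The barrier of this step: 2.1 kcal/mol at B3LYP-D3(BJ)/def2-SVP; 5.0 kcal/mol at B3LYP-D3(BJ)/def2-TZVP; the move, +2.9 kcal/mol. Among the 49 steps of its class computed alike the median move is +2.6 kcal/mol; between +2.1 kcal/mol and +3.0 kcal/mol lie eight of ten: this step lies inside that span. For a next step computed alike expect the barrier at B3LYP-D3(BJ)/def2-TZVP within 0.5 kcal/mol of its barrier at B3LYP-D3(BJ)/def2-SVP plus the class's median: it held in eight of ten or more of these steps. This step's own barriers, 2.1 kcal/mol at B3LYP-D3(BJ)/def2-SVP and 5.0 kcal/mol at B3LYP-D3(BJ)/def2-TZVP, differ by 2.9 kcal/mol; the sum with the median, 4.7 kcal/mol, is 0.3 kcal/mol off, within the allowance. This step is not among the 49 steps counted.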